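`COC(=O)[C:2]#[N+:7][N-:5]C.Fc1cc(F)cc([C:3]#[N:6])c1`

The bonds to be made are C2-N6 and N5-C3, and the drawing marks none as broken: `COC(=O)[C:2]#[N+:7][N-:5]C.Fc1cc(F)cc([C:3]#[N:6])c1>>COC(=O)[c:2]1[n:7][n:5](C)[c:3](-c2cc(F)cc(F)c2)[n:6]1`. In `COC(=O)[C:2]#[N+:7][N-:5]C` the ester group stands on C2, C2 is triply bonded to N7, N7 is bonded to N5, and N5 bears the methyl group. In `Fc1cc(F)cc([C:3]#[N:6])c1` the cyano group consists of C3 and N6, triply bonded to each other, and C3 is attached to the difluorophenyl group. The two reactants are linked only through the new bonds: C2 of the one meets N6 of the other, and N5 of the one meets C3 of the other. The product `COC(=O)[c:2]1[n:7][n:5](C)[c:3](-c2cc(F)cc(F)c2)[n:6]1` holds a ring of five atoms, C2, N7, N5, C3 and N6, with the ester group on C2, the methyl group on N5 and the difluorophenyl group on C3. C2-N7 and N6-C3, triple bonds as drawn in the reactants, both stand inside that ring. The ester group, the methyl group and the two fluorine atoms are carried through unchanged as drawn.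

As drawn, from left to right, this step is a 1,3-dipolar cycloaddition of a nitrile imine to a cyano group.

The drawing gives neither a height nor a sequence for these changes, and the path has to be followed for both. For the energies that enter below, unless something else is named, an energy here is an electronic energy at B3LYP-D3(BJ)/def2-SVP in the gas phase and a barrier is counted from the complex of the two partners. For the bonds, bond orders are Wiberg bond orders in the IAO basis and charges are IAO charges.

Where along the path does the transition state lie? The transition state is reached at 24% of the stretch of the path in which the bonds change. Attention belongs on the pairs C2 and N6, and N5 and C3: 25% into the stretch of the path in which the bonds change, the electronic energy at B3LYP-D3(BJ)/def2-SVP in the gas phase stands at 13.4 kcal/mol above the complex of the two partners; C2-N6 is 2.07 Å long (bond order 0.29), N5-C3 is 2.45 Å long (0.15).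

How high is the climb to the transition state? The climb comes out as a 13.4 kcal/mol barrier at B3LYP-D3(BJ)/def2-SVP in the gas phase, in electronic energy, above the complex of the two partners. Beside it stands a 15.6 kcal/mol barrier at ωB97M-V/def2-TZVP//B3LYP-D3(BJ)/def2-SVP in the gas phase, in electronic energy, above the complex of the two partners.

How far have the forming bonds come on average at the transition state? Early or late is judged here by the bond orders: on average the two forming bonds have come 16% of their way at the transition state (early under 40%, late over 60%), which makes it early; the place on the way, in per cent of the stretch, is a second measure.

Do the two new bonds change together or one after the other? Along the path N5-C3 lags behind C2-N6. C2-N6 reaches half of its change at 44% of the stretch of the path in which the bonds change, and N5-C3 reaches half of its change at 69% of that stretch. The path runs in one stage.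

The same two bonds, C2-N6 and N5-C3, are the ones to read again: 99% into the stretch of the path in which the bonds change, the electronic energy at B3LYP-D3(BJ)/def2-SVP in the gas phase stands at 52.5 kcal/mol below the complex of the two partners; C2-N6 is 1.38 Å long (bond order 1.27), N5-C3 is 1.49 Å long (1.14).

At 99% of that stretch the path is not yet at its end: the energy there lies 21.7 kcal/mol above the minimum at the product end of the path. The calculation gives a reaction energy of -74.2 kcal/mol at B3LYP-D3(BJ)/def2-SVP in the gas phase, in electronic energy, between the minima at the two ends of the path.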